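`COC(=O)c1ccc([C:3](=[O:8])/[CH:6]=[CH:2]\[O:5][C:4](C)=O)cc1>>COC(=O)c1ccc(/[C:3]([O:8][C:4](C)=O)=[CH:6]/[CH:2]=[O:5])cc1`

`C[C:4](=O)[O:5]/[CH:2]=[CH:6]\[C:3](c1ccccn1)=[O:8]>>C[C:4](=O)[O:8]/[C:3](c1ccccn1)=[CH:6]\[CH:2]=[O:5]`

The two reactions drawn here belong to one class: read from left to right, each is a 1,5-shift of an acyl group between the two oxygens of an enol ester of a 1,3-dicarbonyl compound.

Same in both the 4-(methoxycarbonyl)phenyl member and the 2-pyridyl member: a three-carbon chain running C3, C6, C2. C3 is a ketone carbon, with O8 as its carbonyl oxygen. C6 and C2 share a carbon-carbon double bond. C2 carries O5, and O5 is the ester oxygen of an acetyl group whose carbonyl carbon is C4. So each reactant has a ketone at one end of the chain and an enol acetate at the other.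

Bond changes, valid for both: O8-C4 forms and O5-C4 breaks, which hands the acetyl group from O5 over to O8. Along the chain, C3-C6 rises to a double bond, C2-O5 rises to a double bond, O8-C3 drops to a single bond and C6-C2 drops to a single bond.

The one thing changed is the ring on C3. In the 4-(methoxycarbonyl)phenyl member it is a benzene ring with a methyl ester para to C3. In the 2-pyridyl member it is a pyridine ring, bonded to C3 through the ring carbon next to the ring nitrogen. Either way, the ring sits on C3, directly next to O8, the atom that takes up C4.

Each product is an aldehyde at C2, with C3 now bearing the ring and the acetylated O8.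

The kind of energy and the medium stay the same throughout: electronic energy, in the gas phase; which barrier is the lower is said only for gaps over 1.0 kcal/mol; both members' barriers are counted from the reactant at its lowest located minimum; the geometries come from B3LYP-D3(BJ)/def2-SVP for both levels. At B3LYP-D3(BJ)/def2-SVP the barrier is 13.3 kcal/mol for the 4-(methoxycarbonyl)phenyl member and 14.4 kcal/mol for the 2-pyridyl member; the gap is 1.1 kcal/mol, and the lower barrier is the 4-(methoxycarbonyl)phenyl member's. The 4-(methoxycarbonyl)phenyl member comes to a barrier of 16.7 kcal/mol at ωB97M-V/def2-TZVP, the 2-pyridyl member to one of 17.4 kcal/mol: 0.7 kcal/mol apart, and so too close to call. Between B3LYP-D3(BJ)/def2-SVP and ωB97M-V/def2-TZVP the two barriers move by +3.4 kcal/mol (the 4-(methoxycarbonyl)phenyl member) and +3.0 kcal/mol (the 2-pyridyl member); the 2-pyridyl member's barrier less the 4-(methoxycarbonyl)phenyl member's makes a gap of +1.1 kcal/mol before the change and of +0.7 kcal/mol after, a move of 0.4 kcal/mol. Across 311 counted pairs of 235 reactions in this class, the median size of a barrier's move is 1.9 kcal/mol, that of a gap's move 0.4 kcal/mol; 0.8 kcal/mol or less is the move of eight gaps in ten; counted over the 175 pairs whose gap is called at B3LYP-D3(BJ)/def2-SVP: the same order at ωB97M-V/def2-TZVP in 146, the other order in none, too close to call in 29; this pair is one of those counted. With a further pair of the class in view, what the gap is at B3LYP-D3(BJ)/def2-SVP serves as the estimate at ωB97M-V/def2-TZVP, and eight of ten stay within 0.8 kcal/mol of that; a barrier by itself moves by 1.9 kcal/mol in the median, at least twice as far as a gap (0.4 kcal/mol); how true either level is lies outside these numbers. The gap of this pair moves by 0.4 kcal/mol, which lies within the 0.8 kcal/mol that covers eight cases of ten; the order of the two is called at B3LYP-D3(BJ)/def2-SVP and too close to call at ωB97M-V/def2-TZVP.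

How often such an estimate holds was counted on some computed cases of the class; for further cases it may hold less often.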